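Two reactions stand side by side: the 4-cyanophenyl member `N#Cc1ccc([C@@H:6]2[CH:5]=[CH:7][CH2:9][C:3](=O)[O:4]2)cc1>>N#Cc1ccc(/[CH:6]=[CH:5]/[CH:7]=[CH2:9])cc1.O=[C:3]=[O:4]` and the trifluoromethyl member `O=[C:3]1[CH2:9][CH:7]=[CH:5][C@H:6](C(F)(F)F)[O:4]1>>O=[C:3]=[O:4].FC(F)(F)/[CH:6]=[CH:5]/[CH:7]=[CH2:9]`.

Each of the two reactions drawn here, read from left to right, is a retro-hetero-Diels-Alder loss of carbon dioxide from a 3,6-dihydro-2-pyranone to a diene.

The single change between the two structures is the group on C6: a benzene ring bearing a cyano group para to C6 in the 4-cyanophenyl member, and a carbon bearing three fluorines in the trifluoromethyl member. The rest of the reactant is the same in both. It is a six-membered cyclic ester whose ring runs from C6 through C5, C7, C9, C3 and O4 back to C6. C3 is the carbonyl carbon, with its carbonyl oxygen outside the ring, and O4 is the ring oxygen. C9 is a methylene carbon, C5 and C7 share the ring's double bond, and C6 carries one hydrogen besides the varied group.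

In both reactions two ring bonds break, C9-C3 and C6-O4, and the ring comes apart into two molecules. No bond forms between atoms that are unbonded in the reactant. C7-C5 drops to a single bond. C9-C7 rises to a double bond, C5-C6 rises to a double bond, and O4-C3 rises to a double bond. The varied group is attached directly to C6, which is a reacting atom. In the 4-cyanophenyl member the cyano group lies further off, on the far side of the benzene ring.

The products are carbon dioxide, made up of C3, O4 and the carbonyl oxygen, and a diene whose chain runs C9, C7, C5, C6. The diene is drawn trans about C5-C6, with the varied group on its end carbon C6.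

The kind of energy and the medium stay the same throughout: electronic energy, in the gas phase; both members' barriers are counted from the reactant at its lowest located minimum; the geometries come from B3LYP-D3(BJ)/def2-SVP for both levels; gaps of 1.0 kcal/mol or less are left uncalled.

The barriers at B3LYP-D3(BJ)/def2-SVP are 32.2 kcal/mol for the 4-cyanophenyl member and 43.6 kcal/mol for the trifluoromethyl member; between the two lies a gap of 11.4 kcal/mol, the 4-cyanophenyl member being the lower.

At ωB97M-V/def2-TZVP the calculation gives 39.5 kcal/mol for the 4-cyanophenyl member and 49.7 kcal/mol for the trifluoromethyl member, a gap of 10.2 kcal/mol with the 4-cyanophenyl member as the lower.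

From B3LYP-D3(BJ)/def2-SVP to ωB97M-V/def2-TZVP the 4-cyanophenyl member's barrier moves by +7.3 kcal/mol and the trifluoromethyl member's by +6.1 kcal/mol; with its sign, as the trifluoromethyl member's barrier less the 4-cyanophenyl member's, the gap reads +11.4 kcal/mol and then +10.2 kcal/mol: a move of 1.2 kcal/mol.

Taking the counted pairs of the class together, 387 pairs of 306 reactions, the median size of a barrier's move is 5.7 kcal/mol, that of a gap's move 0.6 kcal/mol; 1.3 kcal/mol or less is the move of eight gaps in ten; among the 267 pairs with a called gap at B3LYP-D3(BJ)/def2-SVP the order is the same at ωB97M-V/def2-TZVP for 226, the other way round for none and too close to call for 41; the count takes in this pair too.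

Where a further pair of the class comes in, the gap at ωB97M-V/def2-TZVP is estimated as the gap at B3LYP-D3(BJ)/def2-SVP, plus or minus 1.3 kcal/mol in eight cases of ten; a barrier by itself moves by 5.7 kcal/mol in the median, at least twice as far as a gap (0.6 kcal/mol); these numbers leave aside how near either level comes to the truth.

With 1.2 kcal/mol, the move of this pair's gap lies within the allowance of 1.3 kcal/mol; the 4-cyanophenyl member has the lower barrier at B3LYP-D3(BJ)/def2-SVP and at ωB97M-V/def2-TZVP alike: the order holds.

How often such an estimate holds was counted on some computed cases of the class; for further cases it may hold less often.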